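Question: which bonds change in `Cl[C:9]1=[CH:5][C@H:3]2CC[C@@H:2]1[C:8]2=[O:1]>>[O+:1]#[C-:8].Cl[C:9]1=[CH:2]CC[CH:3]=[CH:5]1`? C3-C8 and C2-C8 have to break, while C3-C5 and C9-C2 each rise to a double bond. The step drawn here, read from left to right, is a cheletropic loss of carbon monoxide from a cyclic ketone to a diene. The reactant `[O:1]=[C:8]1[C@H:2]2CC[C@@H:3]1[CH:5]=[C:9]2Cl` is a bicyclic ketone: C8, the carbonyl carbon, forms a one-atom bridge between C2 and C3 across a six-membered carbon ring. C9 bears the chlorine and is double-bonded to C5, which carries one hydrogen. C2 and C3 are stereocentres with one hydrogen each; C2 is bonded to C9, and C3 to C5. C5-C9 drops to a single bond in the diene `ClC1=CCCC=C1`. C8-O1, drawn double in the ketone, becomes the triple bond of `[C-:8]#[O+:1]`, with a positive formal charge on O1 and a negative one on C8. Every structure stays as optimised in the gas phase; a solvent model changes the energy alone; barriers are told in electronic energy, at B3LYP-D3(BJ)/def2-SVP; each barrier stands above the reactant at its lowest located minimum. For this step a barrier of 34.8 kcal/mol in a conductor-like polarizable continuum model of acetonitrile stands beside one of 36.0 kcal/mol in the SMD (solvation model based on density) continuum model of acetonitrile; the shift with the change of model is +1.2 kcal/mol. Looking at all 453 counted steps of this class, eight of ten shifts lie from +1.0 kcal/mol to +2.1 kcal/mol, around a median of +1.3 kcal/mol; this step, itself counted, lies within that span. As for a further step of this class, the class's rule gives that step's barrier in the SMD model of acetonitrile as the one in the conductor-like model of acetonitrile plus 1.3 kcal/mol; the margin that goes with the estimate is 0.8 kcal/mol, the farthest that the span runs from its median; no error of a continuum model is in that margin, only the spread of the shift; at 0.8 kcal/mol the margin is over half of the median's 1.3 kcal/mol: the rule says which way the barrier shifts rather than how far. With this step's own numbers the rule reads 34.8 kcal/mol plus 1.3 kcal/mol, or 36.1 kcal/mol; the calculation in the SMD model of acetonitrile gives 36.0 kcal/mol; the two lie 0.1 kcal/mol apart, inside the margin; with nothing added the gap would be 1.2 kcal/mol.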